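`C[C:8]#[N+:3][CH2-:4].COC[C:1]#[C:9]C>>COC[C:1]1=[C:9](C)[CH2:4][N:3]=[C:8]1C`

`C[C:8]#[N+:3][CH2-:4].C[C:9]#[C:1]c1ccccc1>>C[C:8]1=[N:3][CH2:4][C:9](C)=[C:1]1c1ccccc1`

Taken from left to right as drawn, each of the two reactions is a 1,3-dipolar cycloaddition of a nitrile ylide to an alkyne.

Both members start from the same nitrile ylide, with a methyl group on C8, the nitrogen N3 between C8 and the methylene end C4, a positive formal charge on N3 and a negative one on C4. Its partner on the left-hand side of each reaction is an alkyne with the triple bond C1-C9 and a methyl group on C9. The right-hand side of each reaction is one neutral molecule with a five-membered ring. In ring order, its atoms are C1, C9, C4, N3 and C8. That molecule has two bonds that the left-hand side lacks: C8-C1 and C4-C9. No bond is gone. C1-C9 is drawn triple on the left and double in the ring, and the carbon-nitrogen triple bond of the ylide is drawn there as a carbon-nitrogen double bond. The one group that changes sits on C1, an atom whose bonds change, on both sides of each reaction. In the methoxymethyl member it is bonded to C1 through its methylene carbon, with the oxygen one atom beyond that carbon. In the phenyl member it is a benzene ring bonded to C1 through one ring carbon.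

Two reaction energies within 1.0 kcal/mol of each other are too close to call; otherwise the more negative one is named as the lower; reactants and products keep the structures optimised at B3LYP-D3(BJ)/def2-SVP, at whichever level their energy is computed; the reaction energies compared are electronic ones, for the gas phase; right-hand side less left-hand side, taken between the separate, relaxed molecules of the two sides: that is either member's reaction energy.

The methoxymethyl member has a reaction energy of -91.5 kcal/mol at M06-2X/def2-TZVP, the phenyl member one of -89.1 kcal/mol, so that the methoxymethyl member lies 2.4 kcal/mol lower.

The methoxymethyl member's reaction energy at ωB97M-V/def2-TZVP amounts to -97.0 kcal/mol, the phenyl member's to -94.8 kcal/mol, so that the methoxymethyl member lies 2.2 kcal/mol lower.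

The phenyl member's reaction energy less the methoxymethyl member's equals the energy of an exchange on paper, in which the phenyl member's reaction runs forwards and the methoxymethyl member's backwards.

The shifts from M06-2X/def2-TZVP to ωB97M-V/def2-TZVP are -5.5 kcal/mol (the methoxymethyl member) and -5.7 kcal/mol (the phenyl member): the difference goes from +2.4 kcal/mol to +2.2 kcal/mol, a change of 0.2 kcal/mol.

From 305 reactions of this class 330 pairs were formed and counted: signs aside, the median is 4.7 kcal/mol for a reaction energy's shift and 0.2 kcal/mol for a difference's change, and 0.5 kcal/mol bounds the change in eight pairs out of ten; 187 pairs can be ranked at M06-2X/def2-TZVP, and at ωB97M-V/def2-TZVP the ranking is unchanged in 174, reversed in none and lost, as too close, in 13; this pair was itself counted for the class.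

Looking ahead to the next pair of this class, take the difference as it stands at M06-2X/def2-TZVP and use that value at ωB97M-V/def2-TZVP: eight pairs out of ten stay within 0.5 kcal/mol; of the 187 ranked pairs the ranking survives in 174; single reaction energies are shifted at least twice as much, 4.7 kcal/mol against 0.2 kcal/mol in the median; agreement between the two settings is counted; the accuracy of either level is a separate matter.

Held against that rule, this pair's difference changes by 0.2 kcal/mol, within the rule's 0.5 kcal/mol; and the methoxymethyl member keeps the lower reaction energy from M06-2X/def2-TZVP to ωB97M-V/def2-TZVP.

How often such an estimate holds was counted on some computed cases of the class; for further cases it may hold less often.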